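`N#Cc1cccc([N:1]=[N+:6]=[N-:4])c1.O=[N+]([O-])[C:8]1=[CH:3]CCC1`

The bonds to make are N1-C8 and N4-C3, and the step as drawn is `N#Cc1cccc([N:1]=[N+:6]=[N-:4])c1.O=[N+]([O-])[C:8]1=[CH:3]CCC1>>N#Cc1cccc([N:1]2[N:6]=[N:4][C@H:3]3CCC[C@@:8]23[N+](=O)[O-])c1`. No bond has to break outright. I read the atoms off the structures. N1 is the azide nitrogen that carries the ring with the cyano group. N4 is the terminal azide nitrogen, and N6 stands between them. C8 carries the nitro group, and C3 carries a hydrogen. Both belong to the five-membered carbon ring. N1-N6 drops to a single bond. C8-C3 drops to a single bond as well.

The step drawn here, read from left to right, is a 1,3-dipolar cycloaddition of an azide to an alkene.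

The reacting atoms N1, N6, N4, C3 and C8 form a ring of five atoms at the saddle point.

Now I need structures to put energies on. The saddle point and the minima on both sides were optimised at B3LYP-D3(BJ)/def2-SVP. Every other level here is a single point on those geometries. What happens to the barrier when I leave the geometry's own level? Which way does each shift go, and how far? How high is the barrier at each level? I commit to one convention. The setting, unless another is named: electronic energy, B3LYP-D3(BJ)/def2-SVP, the gas phase, with a barrier measured from the separated molecules.

Shifts come before barriers, and I go through the levels by name. I begin with the dispersion term. At B3LYP-D3(BJ)/def2-SVP, in electronic energy, the D3(BJ) dispersion term lowers the barrier, counted from the separated molecules, by 10.5 kcal/mol. I go on to the remaining name. From B3LYP-D3(BJ)/def2-SVP to M06-2X/def2-TZVP//B3LYP-D3(BJ)/def2-SVP the barrier, counted from the separated molecules, rises by 9.6 kcal/mol; both barriers are in electronic energy in the gas phase.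

Now the barriers themselves, in that order, with the geometry's own level at the head. Level after level on the same structures (the saddle point and the minima on both sides, from B3LYP-D3(BJ)/def2-SVP), the barrier in electronic energy above the separated molecules in the gas phase reads 8.7 kcal/mol at B3LYP-D3(BJ)/def2-SVP, 19.2 kcal/mol at B3LYP/def2-SVP and 18.3 kcal/mol at M06-2X/def2-TZVP.

One question is still open. How much energy lies between the two ends of the step? I keep the same order of levels. The calculation gives a -31.2 kcal/mol reaction energy in electronic energy between the separate, relaxed molecules of the two sides at B3LYP-D3(BJ)/def2-SVP in the gas phase. Next comes a -20.6 kcal/mol reaction energy in electronic energy between the separate, relaxed molecules of the two sides at B3LYP/def2-SVP//B3LYP-D3(BJ)/def2-SVP in the gas phase. And I close with a -29.7 kcal/mol reaction energy in electronic energy between the separate, relaxed molecules of the two sides at M06-2X/def2-TZVP//B3LYP-D3(BJ)/def2-SVP in the gas phase.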